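I start from the drawing: `[CH:4]#[N+:5][O-:1].C/[N:2]=[CH:6]/CC(F)F>>C[N:2]1[CH:4]=[N:5][O:1][C@H:6]1CC(F)F`. That is the difluoromethyl member, with `C#[N+][O-]` adding across the carbon-nitrogen double bond of `C/N=C/CC(F)F`. The trifluoromethyl member has `C/N=C/CC(F)(F)F` in that place. Everything else stays the same.

Two bonds form, C4-N2 and O1-C6, and the reacting atoms make a ring of five atoms at the transition state. N2 carries a methyl group. C6 carries a hydrogen and the methylene of the side chain. The fluorinated carbon sits on that methylene. I count what differs: one hydrogen there in the difluoromethyl member, one fluorine in the trifluoromethyl member. So the change stands on no reacting atom and on no atom next to one: the methylene lies between it and C6.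

Now the open questions. What happens to the barrier? Which of the two new bonds differs between the members? What charge sits on O1? Where does the step end? I take them in turn.

One convention before any number: energies are given in electronic energy at ωB97M-V/def2-TZVP//B3LYP-D3(BJ)/def2-SVP in the gas phase and a barrier is counted from the separated molecules, unless something else is named. In the calculation, going from the trifluoromethyl member to the difluoromethyl member lowers the barrier in electronic energy above the separated molecules at ωB97M-V/def2-TZVP//B3LYP-D3(BJ)/def2-SVP in the gas phase by 1.3 kcal/mol, from 13.1 kcal/mol to 11.8 kcal/mol.

Now I look inside each transition state. For what comes next, by bond order is meant the Wiberg bond order in the IAO basis, by charge the IAO charge, at B3LYP-D3(BJ)/def2-SVP. The side chain hangs on C6. The bond I ask about now is O1-C6, the one closing on that carbon. In the optimised structures, O1-C6 at the transition state of the trifluoromethyl member, 2.53 Å, is shorter than that bond at the transition state of the difluoromethyl member, 2.62 Å.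

Then I cross to C4-N2, at the other end of the forming ring, and to the charges on C4, N2 and C6. The two members are about the same in the C4-N2 distance, the charge on C4, the charge on N2 and the charge on C6, all at the transition state.

That leaves O1. I read -0.38 e on O1 at the transition state of the trifluoromethyl member and -0.40 e on O1 at the transition state of the difluoromethyl member.

The bonds of one member can be set against each other too: at the transition state of the difluoromethyl member, C4-N2 is further along than O1-C6. Where on the path does the saddle point lie? The transition state is early in both members.

Where does the step end? In the calculation, the reaction energy in electronic energy between the separate, relaxed molecules of the two sides at ωB97M-V/def2-TZVP//B3LYP-D3(BJ)/def2-SVP in the gas phase for the trifluoromethyl member, -44.5 kcal/mol, and that for the difluoromethyl member, -45.5 kcal/mol, are about the same.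

One more pair of barriers belongs here: the barrier in electronic energy above the separated molecules at B3LYP-D3(BJ)/def2-SVP in the gas phase for the difluoromethyl member, 6.9 kcal/mol, is lower than that for the trifluoromethyl member, 9.0 kcal/mol.

Does the barrier go along with the O1-C6 distance here?

In this pair the lower barrier in electronic energy above the separated molecules at ωB97M-V/def2-TZVP//B3LYP-D3(BJ)/def2-SVP in the gas phase goes with the longer O1-C6 distance at the transition state.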